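How high is the barrier for `Cl/[CH:1]=[CH:3]/[CH:4]=[CH2:7].Fc1c(F)c(F)c(C[CH:5]=[O:9])c(F)c1F>>Fc1c(F)c(F)c(C[C@@H:5]2[CH2:7][CH:4]=[CH:3][C@H:1](Cl)[O:9]2)c(F)c1F`, and what does its transition state look like?

At first sight the forecaster thought that a carbonyl group of this kind would react sluggishly with no Lewis acid beside it. It reasoned that a pentafluorophenyl ring two bonds away would add little polarization to the carbonyl group.

Before following that thought further, let us read the drawing with care. The step drawn here, read from left to right, is a hetero-Diels-Alder reaction of a diene with a heterodienophile. Partner A is `[CH2:7]=[CH:4]/[CH:3]=[CH:1]/Cl`, which bears C1, C3, C4 and C7, and partner B is `[O:9]=[CH:5]Cc1c(F)c(F)c(F)c(F)c1F`, which bears C5 and O9. C1 carries the chlorine and C7 is the methylene end of partner A. C5 is the carbonyl carbon of partner B, O9 is its oxygen, and C5 bears the pentafluorobenzyl group. C7-C5 forms and C1-O9 forms, and a ring of six atoms closes. In that ring C4-C3 rises to a double bond, while C7-C4 and C3-C1 each drops to a single bond. C5-O9 drops to a single bond as well.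

Now let us pick up the thread. The forecaster reasoned that C7 would be the more nucleophilic end of the diene and would attack the electrophilic carbon C5. O9 would then close onto C1. It expected C7-C5 to be considerably more advanced than C1-O9 at the transition state. The forecaster guessed a length for each of these bonds, and it expected C1-O9 to be much the longer of the two. The forecaster reasoned that the barrier would stand above that of a comparable all-carbon cycloaddition of an activated alkene. The forecaster concluded that one moderately formed bond and one weakly formed bond would place the transition state midway between reactants and product.

Now for the calculation, one question at a time, and let us take the geometry to begin with. The optimised structure has C7-C5 at 1.96 Å at the transition state. The forecast of 2.05 Å for C7-C5 proved 0.09 Å too long, which counts as a hit. For the carbon-oxygen bond, the calculation places C1-O9 at 2.11 Å. The forecast of 2.48 Å for C1-O9 proved 0.37 Å too long. To give these distances a scale, the path closes with C7-C5 at 1.53 Å at the product end of the path and C1-O9 at 1.37 Å.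

By bond order is meant the Wiberg bond order in the IAO basis, by charge the IAO charge, at B3LYP-D3(BJ)/def2-SVP. Those measures let us ask how much bonding has built up. The two forming bonds show a C7-C5 bond order of 0.52 at the transition state and a C1-O9 bond order of 0.30. C7-C5 stands at 52% of its change in bond order, and C1-O9 stands at 27% of its change in bond order. On average the two forming bonds stand at 40% of their change in bond order. The blind forecast that the transition state would be central does not hold: this is an early transition state.

Turning to the frontier orbitals of the two partners, the gap from the HOMO of partner A to the LUMO of partner B at B3LYP-D3(BJ)/def2-SVP, 5.3 eV, is smaller than the gap from the HOMO of partner B to the LUMO of partner A at B3LYP-D3(BJ)/def2-SVP, 6.0 eV.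

That leaves the energy, the part of your question you put at the start. The setting, unless another is named: electronic energy, B3LYP-D3(BJ)/def2-TZVP//B3LYP-D3(BJ)/def2-SVP, the gas phase, with a barrier measured from the separated molecules. Over the whole step the calculation gives a reaction energy of -24.4 kcal/mol in electronic energy between the separate, relaxed molecules of the two sides at B3LYP-D3(BJ)/def2-TZVP//B3LYP-D3(BJ)/def2-SVP in the gas phase. For the climb itself, keeping the structures of the saddle point and of the minima on both sides as B3LYP-D3(BJ)/def2-SVP gave them, the barrier in electronic energy above the separated molecules in the gas phase is 15.8 kcal/mol at B3LYP-D3(BJ)/def2-SVP, 18.7 kcal/mol at M06-2X/6-31G(d), 22.0 kcal/mol at ωB97X-D/6-311+G(d,p), 24.7 kcal/mol at ωB97X-D/def2-TZVP and 21.2 kcal/mol at B3LYP-D3(BJ)/def2-TZVP. The blind forecast of 31.0 kcal/mol for the barrier in electronic energy above the separated molecules at B3LYP-D3(BJ)/def2-TZVP//B3LYP-D3(BJ)/def2-SVP in the gas phase proved 9.8 kcal/mol too high. With the geometries unchanged, a better level, ωB97M-V/def2-TZVP, gives this step a barrier of 22.6 kcal/mol and a reaction energy of -31.4 kcal/mol.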